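Bonds to make and break in `COc1cccc(C[S@@H+:6][Si-:2](C)C)c1>>COc1cccc(C[S:6][SiH:2](C)C)c1`: Si2-H6 forms, S6-H6 breaks. The step drawn here, read from left to right, is a shift of a hydrogen from sulfur to silicon in the Lewis adduct of a silylene with a single thiol molecule, the second half of the insertion into the S-H bond, computed in the gas phase.

On the left stands one molecule, neutral overall, drawn with two formal charges: a plus on S6 and a minus on Si2. S6 is the sulfur of the former thiol, and it holds H6 in this structure. The drawing gives S6 a defined configuration. S6 also carries a methylene carbon, and that carbon leads to a benzene ring with a methoxy group meta to the methylene. Si2 is the former silylene centre; it carries two methyl groups and has three bonds in this drawing, with no hydrogen on it.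

On the right stands one molecule as well, an isomer of the left one, and it is a silyl thioether with no formal charges anywhere. The former H6 sits on Si2, so Si2 has four bonds here, and its hydrogen is the only one on silicon in this structure. S6 has lost H6 and has two bonds on this side, against three on the left. The drawing marks no configuration at S6 on the right. Both formal charges of the left structure are gone from the right one.

In this class one molecule becomes another; for both reaction energies the reactant side's energy is taken off the product side's: a difference between the reactant and the product, each at its lowest located minimum; everything here is at B3LYP-D3(BJ)/def2-SVP in the gas phase, the geometries and harmonic frequencies too. For this step the calculation gives a reaction energy of -54.4 kcal/mol in electronic energy and of -53.6 kcal/mol with zero-point energy: its correction is +0.8 kcal/mol. Zero-point energy is what vibrations hold even at absolute zero, and the correction is its change from the reactant side to the product side; no molecule is gained or lost here, so the correction reflects stiffer or softer vibrations, not more or fewer of them. For the 17,607 computed steps of whatever class in which one molecule becomes another, the largest with 26 non-hydrogen atoms, the median of the corrections is 0.0 kcal/mol and four in five fall between -0.9 kcal/mol and +1.9 kcal/mol; for any such step of a class not counted here the rule by the count of molecules lets the electronic reaction energy stand as the estimate; margin 1.9 kcal/mol. Among 141 counted steps of this class the median correction is +0.8 kcal/mol; +0.7 kcal/mol to +1.0 kcal/mol holds four in five; the step told here stands inside that range. With the class known, add 0.8 kcal/mol to a further step's electronic reaction energy to get the one with zero-point energy, with a margin of 0.2 kcal/mol, and at least four in five of the counted corrections lie that near the median; the two margins come from how far the corrections scatter; the error of the level itself is in neither. This step by the count of molecules: -54.4 kcal/mol unchanged, against -53.6 kcal/mol from the calculation, a gap of 0.8 kcal/mol, inside the count's margin of 1.9 kcal/mol. The class's rule on this step: -54.4 kcal/mol plus 0.8 kcal/mol gives -53.6 kcal/mol, which is the computed value to the tenth; here the class's rule comes nearer.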